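`CC(=O)[C:2]#[N+:7][N-:9]C.CO/[CH:1]=[CH:6]/C`

Bonds to make: C2-C1 and N9-C6. The reaction as drawn, with labels on the reacting atoms: `CC(=O)[C:2]#[N+:7][N-:9]C.CO/[CH:1]=[CH:6]/C>>CO[C@H:1]1[C:2](C(C)=O)=[N:7][N:9](C)[C@@H:6]1C`. As drawn, from left to right, this step is a 1,3-dipolar cycloaddition of a nitrile imine to an alkene. No bond is drawn as breaking. C2-N7 is drawn triple on the left and double on the right, and C1-C6 drops to a single bond. N9-N7 is a single line on both sides of the drawing.

Reading the nitrile imine `C[N-:9][N+:7]#[C:2]C(C)=O`: C2 carries the acetyl group and is triply bonded to N7, N7 has the formal plus charge, and N9 has the formal minus charge and carries a methyl group. In the alkene `C/[CH:6]=[CH:1]/OC`, C1 and C6 share the double bond, C1 carries the methoxy group and C6 carries a methyl group. Each end of the chain C2, N7, N9 gets joined to one alkene carbon: C2 to C1, N9 to C6.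

The product `CO[C@H:1]1[C:2](C(C)=O)=[N:7][N:9](C)[C@@H:6]1C` is a five-membered ring. Going round it, one meets C1, C2, N7, N9, C6 and then C1 again. The acetyl group stays on C2, the methoxy group stays on C1, and the methyl groups stay on C6 and N9. The drawing of the ring carries no formal charges, and C1 and C6 are both stereocentres.

For these notes, unless something else is named, an energy here is an electronic energy at B3LYP-D3(BJ)/def2-SVP in the gas phase and a barrier is counted from the complex of the two partners. And the bond orders are of Wiberg's kind, in the IAO basis.

The pairs to watch on the path are C2 with C1 and N9 with C6. The point at 2% of the stretch of the path in which the bonds change has an electronic energy at B3LYP-D3(BJ)/def2-SVP in the gas phase of 8.2 kcal/mol above the complex of the two partners, with 2.62 Å for C2-C1 (bond order 0.06), 2.67 Å for N9-C6 (0.05).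

Where does the transition state lie? The transition state comes at 34% of the stretch of the path in which the bonds change.

How high is that transition state? The calculation gives a 13.5 kcal/mol barrier above the complex of the two partners, in electronic energy at B3LYP-D3(BJ)/def2-SVP in the gas phase, with a 17.1 kcal/mol barrier above the complex of the two partners, in electronic energy at ωB97M-V/def2-TZVP//B3LYP-D3(BJ)/def2-SVP in the gas phase beside it.

How far have the bond changes come there? Judged by how far the bond changes have come at the transition state, 26% on average (under 40% early, over 60% late), the transition state is early; the per cent of the stretch says where it lies on the way, which is another measure.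

Back to the same pairs, C2 with C1 and N9 with C6. The point at 49% of the stretch of the path in which the bonds change has an electronic energy at B3LYP-D3(BJ)/def2-SVP in the gas phase of 10.2 kcal/mol above the complex of the two partners, with 2.06 Å for C2-C1 (bond order 0.52), 2.23 Å for N9-C6 (0.40). The point at 49% of that stretch is not the path's end: its energy stands 62.8 kcal/mol above the minimum at the product end of the path. The step as a whole has a reaction energy that comes to -52.6 kcal/mol between the minima at the two ends of the path, in electronic energy at B3LYP-D3(BJ)/def2-SVP in the gas phase.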